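How far along its path does the saddle point of this pyrone and chloroethyne step lie, and where does that place it among steps of its kind?

Let us start at the reactant end of the path, where every bond is still as drawn in the two reactants, and read the structures: `O=c1o[cH:1][cH:8][c:2](-c2ccccc2)[cH:7]1.Cl[C:6]#[CH:3]>>O=C1O[C@H:1]2[CH:8]=[C:2](c3ccccc3)[C@@H:7]1[C:6](Cl)=[CH:3]2`. As drawn, from left to right, this step is a Diels-Alder reaction of a 2-pyrone with an alkyne.

The first molecule is the pyrone. Its ring has six atoms, five carbons and one oxygen. Going round from the ring oxygen, we meet C1, C8, C2, C7 and then the carbonyl carbon, which closes the ring back to that oxygen. Written with localised bonds, the ring has double bonds at C8-C1 and C7-C2, and C2-C8 is a single bond between them. Now look at what sits on these four carbons. C1 bears a hydrogen and is bonded to the ring oxygen. C8 bears a hydrogen. C2 bears the phenyl group. C7 bears a hydrogen and is bonded to the carbonyl carbon.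

The second molecule is chloroethyne, an alkyne of two carbons. C6 bears the chlorine, C3 bears the hydrogen, and C6-C3 is a triple bond.

Two bonds form in this step. C7-C6 is a new bond from the pyrone carbon beside the carbonyl group to the alkyne carbon that bears the chlorine. C1-C3 is a new bond from the pyrone carbon beside the ring oxygen to the alkyne carbon that bears the hydrogen. The bonds already present change their order as well. C2-C8 rises to a double bond. C7-C2 drops to a single bond, and C8-C1 drops to a single bond. C6-C3 goes from a triple bond to a double bond.

The product is a bridged bicycle with C1 and C7 as its bridgeheads. Three bridges link them: C8 and C2, joined by a double bond, with the phenyl group on C2; C3 and C6, joined by a double bond, with the chlorine on C6; and the ester link of ring oxygen and carbonyl carbon. C7 now carries a hydrogen, the carbonyl carbon, C2 and C6. C1 carries a hydrogen, the ring oxygen, C8 and C3.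

Energies are electronic, at B3LYP-D3(BJ)/def2-SVP in the gas phase, counted from the complex of the two partners; how far a bond has come means the share made of its change in Wiberg bond order between the path's two ends. The step has a barrier of 24.8 kcal/mol and a reaction energy of -38.9 kcal/mol. At the saddle point C7-C6 measures 2.29 Å (bond order 0.29) and C1-C3 measures 2.23 Å (bond order 0.32). The 157 steps of its class, computed alike, have a median of 33% for how far the two forming bonds have come at the saddle point, and eight of ten lie between 31% and 35%; here it is 31% on the mean: this step lies at the lower edge of that span, within a point of its end. Up to a reaction energy of -31.9 kcal/mol, their median, these steps make up the more downhill half, with saddle points at a median of 32%; the other half at 34%: in this class the bonds have come less far at the saddle points of the more downhill steps; this step is of the more downhill half. Beside two other classes computed alike, from the most downhill on, each with its median reaction energy and the median of how far the bonds have come at its saddle points: 177 steps of the kind an epoxidation of an alkene by a peracid (the Prilezhaev reaction): -53.6 kcal/mol, 27%; this step's own class, 157 steps: -31.9 kcal/mol, 33%; 53 steps of the kind a 1,3-dipolar cycloaddition of a diazo compound to a nitrile: -10.0 kcal/mol, 33%. On a next step of this step's class allow for 2 points to either side of the class's median: eight of ten or more of its steps lie within that; less far the more downhill that next step is.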